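Study notes, to reread later. The step as drawn: `CC(C)C[C:3]([SiH2:4]C)=[O:7]>>CC(C)C[C:3][O:7][SiH2:4]C`.

The forecaster pictured silicon bridging C3 and O7 at the transition state. As drawn, from left to right, this step is a 1,2-shift of silicon from carbon to oxygen in an acylsilane.

Now the drawing itself. On the left, C3 carries the isobutyl chain, Si4 and a double bond to O7, and Si4 carries a methyl group. On the right, C3 is bonded to the chain and to O7 and to nothing else, and O7 is bonded to Si4, which keeps its methyl group. So Si4-O7 forms, Si4-C3 breaks, and C3-O7 drops to a single bond. Silicon stays in the molecule the whole way and changes partners on the way across.

The forecaster reasoned that silicon would suit the bridging role and would tolerate a hypervalent-like geometry. It reasoned that C3-O7 would lose double-bond character on the way to that bridge. The forecaster argued that the oxygen lone pair would already be directed at silicon at the transition state. The forecaster judged that the product would be an electron-poor divalent carbon with weak help from the oxygen lone pair, but it was mistaken about that help: the lone pair donates strongly and makes such a carbene nucleophilic. It thought that the isobutyl chain would add no help of its own. The forecaster concluded that the transition state should look like the carbene side of the step, and that it would be late. The forecaster expected a stretched Si4-C3 and a Si4-O7 close to its formed length at that point. The forecaster argued that the bonds being broken and the unfavourable carbene would push the barrier up. It reasoned that the closeness of the migrating group and the softness of silicon would keep the barrier from being prohibitive.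

From here on, everything comes from the calculation. Start with the bond that has to go. The reactant structure has Si4-C3 at 1.94 Å at the reactant end of the path. At the saddle point the calculation has Si4-C3 at 2.07 Å at the transition state. The forecast of 2.25 Å for Si4-C3 came out 0.18 Å too long.

How far has the new bond got at that same point? The optimised saddle point has Si4-O7 at 1.83 Å. The forecast of 1.90 Å for Si4-O7 came out 0.07 Å too long, which counts as a hit. The other end of the path then has Si4-O7 at 1.74 Å at the product end of the path.

Is this a real saddle point, with one way across? The optimised structure has a single imaginary frequency of 134i cm-1. Which bond carries the motion in that mode? Of the stretching of the two forming and breaking bonds in the imaginary mode, Si4-O7 makes up 25%, and of the stretching of the two forming and breaking bonds in the imaginary mode, Si4-C3 makes up 75%.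

Next, the energy of the whole step. For the energies, here the level is ωB97M-V/def2-TZVP//B3LYP-D3(BJ)/def2-SVP in the gas phase, energies are told in free energy (harmonic, 1 M) and a barrier is measured from the minimum at the reactant end of the path, save where something else is named. The two ends of the path are separated by a reaction energy that comes to 24.2 kcal/mol between the minima at the two ends of the path, in free energy (harmonic, 1 M) at ωB97M-V/def2-TZVP//B3LYP-D3(BJ)/def2-SVP in the gas phase. How high is the climb on the way there? The saddle point stands at a 27.4 kcal/mol barrier above the minimum at the reactant end of the path, in free energy (harmonic, 1 M) at ωB97M-V/def2-TZVP//B3LYP-D3(BJ)/def2-SVP in the gas phase. The blind forecast of 30.0 kcal/mol for the barrier in free energy (harmonic, 1 M) above the minimum at the reactant end of the path at ωB97M-V/def2-TZVP//B3LYP-D3(BJ)/def2-SVP in the gas phase came out 2.6 kcal/mol too high.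

Now the electrons, for which one definition is needed. By bond order is meant the Wiberg bond order in the IAO basis, by charge the IAO charge, at B3LYP-D3(BJ)/def2-SVP. Where does the charge sit at the start of the path? The reactant has a charge of 0.71 e on Si4 at the reactant end of the path, a charge of 0.14 e on C3 and a charge of -0.39 e on O7. The same three atoms at the saddle point have a charge of 0.96 e on Si4 at the transition state, a charge of 0.05 e on C3 and a charge of -0.46 e on O7.

Last question: what does the saddle point look like, measured along the path from one end to the other? In bond orders, the structure has Si4-O7 with a bond order of 0.46, Si4-C3 with a bond order of 0.44 and C3-O7 with a bond order of 1.58. Si4-O7 stands at 66% of its change in bond order, and Si4-C3 stands at 53% of its change in bond order. The two forming and breaking bonds have made 59% of their change in bond order on average. The blind forecast that the transition state would be late does not hold: the saddle point is central.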